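The bonds to be made and broken carry the labels of the reaction as drawn: `[H]/[N:5]=[C:9]([O:6]C)\[CH:8]=[C:3](/C)N>>C[O:6][C:3](C)(N)[CH:8]=[C:9]=[NH:5]`. In this step, as in every member of its class, a carbon-oxygen bond forms, a carbon-oxygen bond breaks, a carbon-carbon single bond becomes a double bond and a carbon-carbon double bond becomes a single bond; the members are steps that start from one molecule, all from two public data sets and recomputed here. In the steps of one class the same bonds change and the same ones share an atom; the members have at most 10 non-hydrogen atoms.

C3-O6 is the bond to be made and C9-O6 the bond to be broken, and O6 is the oxygen of a methoxy group. The reactant is an open chain in which C8, a carbon bearing one hydrogen, is joined to both C3 and C9. C3 carries a methyl group and an amino group, and C3-C8 is drawn as a double bond. C9 carries the methoxy group and is joined by a double bond to N5, a nitrogen bearing one hydrogen, while C9-C8 is drawn as a single bond. In the step, C3-C8 drops to a single bond and C9-C8 rises to a double bond. At the saddle point, four of the five labelled atoms form a ring and the other labelled atom lies outside it. In the product, a ketenimine, C3 is a saturated carbon with four single bonds, to O6, the methyl group, the amino group and C8, and C9 bears only its double bonds to C8 and N5.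

Both barriers count from the minimum at the reactant end of the path, at B3LYP-D3(BJ)/def2-SVP, with geometries and harmonic frequencies of that level, as an ideal gas at 298.15 K and 1 atm; in this class one molecule passes through the saddle point. The Gibbs free energy of activation is the electronic barrier plus the changes in zero-point energy and thermal enthalpy, plus the entropy term, which is minus the temperature times the change in entropy. This step's barrier goes from 59.7 kcal/mol in electronic energy to 58.1 kcal/mol in free energy: by -1.6 kcal/mol. 284 steps counted for the class: a median correction of -2.2 kcal/mol, four in five between -3.3 kcal/mol and -0.7 kcal/mol; this step's correction lies inside that range. To estimate a further step of this class, take 2.2 kcal/mol off its electronic barrier and expect to be within 1.5 kcal/mol, as for at least four in five counted steps. What the median correction gives here, 57.5 kcal/mol, misses the computed 58.1 kcal/mol by 0.6 kcal/mol: inside the margin.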